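`Fc1ccc([C:2]#[N+:5][O-:9])cc1.CCO[C:1]#[CH:7]>>CCO[c:1]1[c:2](-c2ccc(F)cc2)[n:5][o:9][cH:7]1`

`Fc1ccc([C:2]#[N+:5][O-:9])cc1.FC(F)(F)[C:1]#[CH:7]>>Fc1ccc(-[c:2]2[n:5][o:9][cH:7][c:1]2C(F)(F)F)cc1`

One class holds both reactions shown: taken from left to right as drawn, either one is a 1,3-dipolar cycloaddition of a nitrile oxide to an alkyne.

The ethoxy member and the trifluoromethyl member have on the left-hand side one and the same nitrile oxide, whose chain of C2, N5 and O9 carries a fluorophenyl ring on C2, with a triple bond between C2 and N5, a positive formal charge on N5 and a negative one on O9. Its partner on the left-hand side is in each member an alkyne, with a triple bond between C1 and C7 and a hydrogen on C7. The right-hand side is in each member one molecule with a five-membered ring of C1, C2, N5, O9 and C7. Two new bonds stand on that side in both members: C2-C1 forms and O9-C7 forms, and these close the ring. The two triple bonds of the left-hand side have no counterpart on the right-hand side, where the atoms of each pair are joined by a bond of the ring. The formal charges on N5 and O9 are gone as well. The one group that is changed sits on C1: the ethoxy member has an ethoxy group there, bonded through its oxygen, and the trifluoromethyl member has a trifluoromethyl group, bonded through its carbon. On the left-hand side C1 is an alkyne carbon; on the right-hand side it is a ring carbon bonded to C2 and C7. On each side, then, the group stands directly on an atom whose bonds change.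

Reactants and products keep the structures optimised at B3LYP-D3(BJ)/def2-SVP, where their harmonic frequencies are computed as well; lower means further towards the negative; at 1.0 kcal/mol or less apart, two reaction energies are too close to call; one definition serves both members: right-hand side less left-hand side, taken between the separate, relaxed molecules of the two sides; only the kind of energy changes; level and medium stay B3LYP-D3(BJ)/def2-SVP and the gas phase; the zero-point-corrected energy of a molecule is its electronic energy together with what its harmonic vibrations hold at absolute zero.

In electronic energy the reaction energy of the ethoxy member is -84.7 kcal/mol and that of the trifluoromethyl member -86.0 kcal/mol; the difference comes to 1.3 kcal/mol, and the lower value belongs to the trifluoromethyl member.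

In the zero-point-corrected energy, -79.9 kcal/mol is computed as the reaction energy of the ethoxy member, -81.3 kcal/mol as that of the trifluoromethyl member, so that the trifluoromethyl member lies 1.4 kcal/mol lower.

The difference, the trifluoromethyl member's reaction energy less the ethoxy member's, is itself a reaction energy: that of a formal exchange, the trifluoromethyl member's reaction run forwards and the ethoxy member's run backwards.

The step from electronic energy to the zero-point-corrected energy changes the reaction energy of the ethoxy member by +4.8 kcal/mol and that of the trifluoromethyl member by +4.7 kcal/mol; the difference between the two changes by 0.1 kcal/mol, from -1.3 kcal/mol to -1.4 kcal/mol.

In this class, where 245 pairs of 172 reactions are counted, the median sizes are 4.8 kcal/mol for the shift of a reaction energy and 0.2 kcal/mol for the change of a difference; in eight pairs out of ten the change stays at 0.4 kcal/mol or less; of 156 pairs with a lower member in electronic energy, that member is still the lower in the zero-point-corrected energy in 152, the other one in none, and the call is too close in 4; this pair is one of the pairs counted for the class.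

If a pair is a new one of this class, estimate the difference in the zero-point-corrected energy by the one in electronic energy; eight times out of ten the two lie within 0.4 kcal/mol; of the 156 ranked pairs the ranking survives in 152; one reaction energy alone shifts by 4.8 kcal/mol in the median, at least double the 0.2 kcal/mol of a difference; the accuracy of the harmonic treatment is not what these counts test.

This pair's own difference changes by 0.1 kcal/mol between the two settings, within the rule's 0.4 kcal/mol; in electronic energy as in the zero-point-corrected energy, the lower reaction energy belongs to the trifluoromethyl member.

How often such an estimate holds was counted on some computed cases of the class; for further cases it may hold less often.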